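Note to self on what "the barrier" means, worked through on one step. The reaction as drawn: `Cl/[CH:6]=[CH:3]/[CH:1]=[O:2].CO[C:8]1=[CH:5]CCCC1>>CO[C@@:8]12CCCC[C@@H:5]1[C@H:6](Cl)[CH:3]=[CH:1][O:2]2`. Start with the groups around the reacting atoms. C6 carries the chlorine and is bonded to C3. C1 is the aldehyde carbon, bonded to C3 and double-bonded to O2. On the other partner, a methoxy group sits on C8, one of the two alkene carbons of a six-membered ring. C5 is the other alkene carbon and bears one hydrogen. Two bonds form, C6-C5 and O2-C8. C3-C1 rises to a double bond, while C6-C3, C1-O2 and C5-C8 each drop to a single bond. The product keeps the chlorine on C6, and C8 ends up holding two oxygens, the methoxy oxygen and O2. As drawn, from left to right, this step is a hetero-Diels-Alder reaction of a heterodiene with an alkene. The ring that holds the reacting double bond sits under the diene's two inner atoms, and the group on that ring's reacting carbon points away from them.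

What is open? How high is the saddle point, and counted from where? What happens to that number when the level changes and the geometries stay put? And what does a continuum solvent do to it?

The setting, unless another is named: electronic energy, ωB97M-V/def2-TZVP//B3LYP-D3(BJ)/def2-SVP, the gas phase, with a barrier measured from the separated molecules. The climb comes out as a barrier of 18.9 kcal/mol in electronic energy above the separated molecules at ωB97M-V/def2-TZVP//B3LYP-D3(BJ)/def2-SVP in the gas phase. The two partners also form a complex, a starting point of its own, and the same saddle point carries a barrier of 20.2 kcal/mol in electronic energy above the complex of the two partners at ωB97M-V/def2-TZVP//B3LYP-D3(BJ)/def2-SVP in the gas phase.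

How far apart do the two zeros lie on the geometry's own level? Counted from the complex of the two partners the barrier in electronic energy at B3LYP-D3(BJ)/def2-SVP in the gas phase is 5.3 kcal/mol higher than counted from the separated molecules. The depth of the complex is no sharp number here: in a double-zeta basis close partners borrow each other's basis functions, and that lowers both the complex and the transition state by a few kcal/mol against the separated molecules.

Next question: what does the level do to one set of geometries? With the saddle point and the minima on both sides kept as optimised at B3LYP-D3(BJ)/def2-SVP, the barrier in electronic energy above the separated molecules in the gas phase comes to 11.5 kcal/mol at B3LYP-D3(BJ)/def2-SVP, 12.1 kcal/mol at B3LYP-D3(BJ)/6-31G(d), 16.0 kcal/mol at M06-2X/6-311+G(d,p), 20.2 kcal/mol at ωB97X-D/def2-TZVP and 18.9 kcal/mol at ωB97M-V/def2-TZVP. Now each shift against the geometry's own level, one at a time. In electronic energy in the gas phase, the change from B3LYP-D3(BJ)/def2-SVP to B3LYP-D3(BJ)/6-31G(d)//B3LYP-D3(BJ)/def2-SVP moves the barrier, counted from the separated molecules, by 0.6 kcal/mol: the two values count as about the same. Next in line, in electronic energy in the gas phase, the change from B3LYP-D3(BJ)/def2-SVP to M06-2X/6-311+G(d,p)//B3LYP-D3(BJ)/def2-SVP raises the barrier, counted from the separated molecules, by 4.5 kcal/mol. And for the third comparison, in electronic energy in the gas phase, the change from B3LYP-D3(BJ)/def2-SVP to ωB97X-D/def2-TZVP//B3LYP-D3(BJ)/def2-SVP raises the barrier, counted from the separated molecules, by 8.7 kcal/mol.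

Solvent comes last, with two solvents and two continuum models to go through. Take one solvent under both models. At B3LYP-D3(BJ)/def2-SVP, in electronic energy, a conductor-like polarizable continuum model of acetonitrile in place of the gas phase raises the barrier, counted from the separated molecules, by 1.6 kcal/mol. At B3LYP-D3(BJ)/def2-SVP, in electronic energy, the SMD (solvation model based on density) continuum model of acetonitrile in place of the gas phase raises the barrier, counted from the separated molecules, by 2.0 kcal/mol. Then the other solvent, again under both models. At B3LYP-D3(BJ)/def2-SVP, in electronic energy, a conductor-like polarizable continuum model of toluene in place of the gas phase moves the barrier, counted from the separated molecules, by 0.9 kcal/mol: the two values count as about the same. At B3LYP-D3(BJ)/def2-SVP, in electronic energy, the SMD (solvation model based on density) continuum model of toluene in place of the gas phase raises the barrier, counted from the separated molecules, by 1.9 kcal/mol.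

Where does the step lead? The step has a reaction energy of -25.1 kcal/mol in electronic energy between the minima at the two ends of the path at B3LYP-D3(BJ)/def2-SVP in the gas phase. It also has a reaction energy of -30.6 kcal/mol in electronic energy between the minima at the two ends of the path at ωB97M-V/def2-TZVP//B3LYP-D3(BJ)/def2-SVP in the gas phase.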